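Look first at what sits on the atoms that will react. The alkyne `C[C:9]#[C:4]c1ccccc1Cl` carries a methyl group on C9 and, on C4, a phenyl ring with a chlorine on the ring carbon next to the point of attachment. Neither alkyne carbon bears a hydrogen. Its partner `[CH:7]#[N+:5][NH-:1]` is a chain of three heavy atoms. C7 holds one hydrogen and is drawn with a triple bond to N5, N5 bears the formal positive charge, and N1 bears the formal negative charge and one hydrogen.

Which bonds can this pair make? Both ends of the chain must bond to the two alkyne carbons, and that can be done in two ways. Path 2 is `[CH:7]#[N+:5][NH-:1].C[C:9]#[C:4]c1ccccc1Cl>>C[c:9]1[nH:1][n:5][cH:7][c:4]1-c1ccccc1Cl`: C7-C4 forms and N1-C9 forms. The methyl group then stands on the ring carbon bonded to N1, in `Cc1[nH]ncc1-c1ccccc1Cl`. Path 1 is `[CH:7]#[N+:5][NH-:1].C[C:9]#[C:4]c1ccccc1Cl>>C[c:9]1[cH:7][n:5][nH:1][c:4]1-c1ccccc1Cl`: C7-C9 forms and N1-C4 forms. Here the chlorinated ring stands on the ring carbon bonded to N1, in `Cc1cn[nH]c1-c1ccccc1Cl`. Each product is a five-membered ring holding two neighbouring nitrogens.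

What would one guess from the structures alone? The forecaster reasoned that C7 would be the end that bonds earliest and most strongly. It thought that C7 should go to C9. It reasoned that this pairing would leave the developing radical or anionic character on C4, and that the aryl ring would delocalize it. The forecaster argued that C7 attacking C4 would push that character onto C9, with only the methyl group to stabilise it. It reasoned that the ortho chlorine would also stand in the way of a bond forming between C7 and C4. It judged that N1 would be the better end to reach C4, with only a hydrogen on it. The forecaster expected that path 1 would have the lower barrier.

The setting, unless another is named: electronic energy, ωB97M-V/def2-TZVP//B3LYP-D3(BJ)/def2-SVP, the gas phase, with a barrier measured from the separated molecules. On the two barriers, the blind forecast that path 1 would have the lower barrier does not hold: the barrier in electronic energy above the separated molecules at ωB97M-V/def2-TZVP//B3LYP-D3(BJ)/def2-SVP in the gas phase on path 2, 10.2 kcal/mol, and that on path 1, 10.6 kcal/mol, are about the same.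

How far have the new bonds come at each saddle point? At both transition states the reacting atoms form a ring of five atoms. The charges are IAO charges and the bond orders are of Wiberg's kind, in the IAO basis, at B3LYP-D3(BJ)/def2-SVP. On path 2, C7-C4 has made 17% of its change in bond order at the transition state of path 2, and N1-C9 has made 17% of its change in bond order. At the transition state of path 2, N1-C9 and C7-C4 are about equally far along. Turning to path 1, C7-C9 has made 19% of its change in bond order at the transition state of path 1, and N1-C4 has made 14% of its change in bond order. The transition state is early in both paths.

Can the two barriers be told apart? Put as a gap between the paths, the barrier in electronic energy above the separated molecules at ωB97M-V/def2-TZVP//B3LYP-D3(BJ)/def2-SVP in the gas phase of path 1 and that of path 2 lie 0.4 kcal/mol apart, which counts as about the same. Path 2 and path 1 lie too close to name a winner.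

What differs at the saddle points themselves? For the carbon end of the three-atom chain, the charge on C7 at the transition state of path 2, -0.12 e, is more positive than that at the transition state of path 1, -0.15 e. At the nitrogen end of the chain, the charge on N1 at the transition state of path 2, -0.37 e, is more negative than that at the transition state of path 1, -0.34 e. The alkyne carbons carry charges as well. Path 2 has C4 with a charge of -0.09 e at the transition state of path 2 and C9 with a charge of 0.00 e. Path 1 has C4 with a charge of -0.07 e at the transition state of path 1 and C9 with a charge of -0.03 e.

What happens at the end of each path? The two products differ only in where the methyl group and the chlorinated ring stand on the new ring. For these two products, the reaction energy in electronic energy between the separate, relaxed molecules of the two sides at ωB97M-V/def2-TZVP//B3LYP-D3(BJ)/def2-SVP in the gas phase on path 2, -109.3 kcal/mol, is lower than that on path 1, -107.2 kcal/mol.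

For the two saddle points, with the energies taken at the level of the geometries, the barrier in electronic energy above the separated molecules at B3LYP-D3(BJ)/def2-SVP in the gas phase on path 2, 7.7 kcal/mol, and that on path 1, 6.7 kcal/mol, are about the same.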